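Two bonds have to break in `CC[C:6]1=[CH:7][CH2:8][S:2](=O)(=O)[C@@H:1]1C>>CC/[C:6]([CH:7]=[CH2:8])=[CH:1]\C.O=[S:2]=O`: C8-S2 and C1-S2. C8-C7 rises to a double bond. C6-C1 rises to a double bond. C7-C6 drops to a single bond. No bond forms between atoms that were apart in the reactant.

What does the reactant hold? `CC[C:6]1=[CH:7][CH2:8][S:2](=O)(=O)[C@@H:1]1C` is a five-membered ring of C1, C6, C7, C8 and S2. S2 carries two oxygen atoms, each by a double bond, and its other neighbours are C1 and C8. C6 bears the ethyl group, and C1 bears the methyl group and one hydrogen. C7 has one hydrogen and C8 has two. The ring has one carbon-carbon double bond, between C6 and C7, and C1 is a stereocentre.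

What leaves? S2 is held to the carbon skeleton by C8-S2 and C1-S2 alone. With these two bonds broken, S2 departs with both of its oxygen atoms as `O=S=O`, a neutral molecule of three atoms.

What remains of the carbons? The four ring carbons stay linked in an open chain, C8 to C7, C7 to C6 and C6 to C1, with the ethyl group and the methyl group still in their places. That chain is the diene `[CH2:8]=[CH:7]/[C:6](=[CH:1]/C)CC`. Its two double bonds lie on either side of C7-C6, and C8 is the methylene end of the diene.

What becomes of the stereocentre? C1 is a carbon of a double bond in the product, with one hydrogen and the methyl group, and the stereocentre is gone. The product is drawn with a fixed geometry at that double bond: the methyl group on C1 and the ethyl group on C6 stand on the same side. Neither side of the arrow holds a formal charge. All of this is one step, with one saddle point between the ring and the two products.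

Each number in a solvent rests on single points at the gas-phase geometries, in electronic energy at B3LYP-D3(BJ)/def2-SVP, and is set against the gas phase; the barrier is counted from the minimum at the reactant end of the path; up to 0.5 kcal/mol counts as about the same.

The calculation gives the step a barrier of 18.5 kcal/mol in the gas phase.

In the conductor-like model acetonitrile raises the barrier by 1.2 kcal/mol and toluene raises it by 0.8 kcal/mol.

In SMD acetonitrile raises the barrier by 1.2 kcal/mol and toluene raises it by 0.7 kcal/mol.

Which of the two continuum models is used, the conductor-like one or SMD, moves the barrier by no more than 0.5 kcal/mol for either solvent.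

Charges are IAO charges.

The labelled atoms are C1, C6, C7, C8 and S2 of the ring as drawn, where C8-S2 and C1-S2 break, C8-C7 and C6-C1 rise to double bonds and C7-C6 drops to a single bond.

The labelled atoms bear 0.62 e less charge, whatever its sign, at the transition state than at the reactant end of the path.

Of every 100 steps computed alike whose labelled atoms bear over 0.10 e less charge, signs aside, at the transition state, acetonitrile in the conductor-like model lowers the barrier in 31, leaves it about the same in 36 and raises it in 33: this step is one of the 33 with the higher barrier; in SMD acetonitrile raises this step's barrier. This step's gas-phase barrier is better taken from ωB97M-V/def2-TZVP, which on the same geometries gives 32.5 kcal/mol.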